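Start with what you can read off the drawing, `COc1ccccc1[C@@H:6]1[CH2:2][C:3](=O)[O:8]1`. C6 carries a hydrogen and a benzene ring with a methoxy group on the ring carbon next to the point of attachment, C2 is a methylene group, C3 carries the carbonyl oxygen, and O8 links C3 to C6. Count around the drawn ring and you reach four atoms: three carbons and one oxygen.

What has to happen? Look at the whole reaction, `COc1ccccc1[C@@H:6]1[CH2:2][C:3](=O)[O:8]1>>COc1ccccc1[CH:6]=[CH2:2].O=[C:3]=[O:8]`. C2-C3 breaks and C6-O8 breaks. C2-C6 rises to a double bond and O8-C3 rises to a double bond, so the one molecule leaves as two, `C=Cc1ccccc1OC` and `O=C=O`.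

Two questions stay open, and the drawing leaves both to you. How high is the saddle point of this step? And when somebody says "the barrier", which of several correct numbers do they mean?

What follows is electronic energy at ωB97M-V/def2-TZVP on geometries from B3LYP-D3(BJ)/def2-SVP in the gas phase wherever nothing else is named, with each barrier counted from the reactant at its lowest located minimum. On that footing, the calculation gives this step a barrier in electronic energy above the reactant at its lowest located minimum at ωB97M-V/def2-TZVP//B3LYP-D3(BJ)/def2-SVP in the gas phase that comes to 38.3 kcal/mol.

Now walk up the ladder of energies, one rung at a time. The first rung brings in the vibrations, and there you find a barrier in electronic energy with zero-point energy above the reactant at its lowest located minimum at ωB97M-V/def2-TZVP//B3LYP-D3(BJ)/def2-SVP in the gas phase that comes to 36.0 kcal/mol.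

The enthalpy of activation is the enthalpy of the saddle point minus the enthalpy of the reactant. For our molecule you have a barrier in enthalpy above the reactant at its lowest located minimum at ωB97M-V/def2-TZVP//B3LYP-D3(BJ)/def2-SVP in the gas phase that comes to 36.3 kcal/mol.

Free energy is the next rung, and it brings a barrier in free energy (harmonic, 1 atm) above the reactant at its lowest located minimum at ωB97M-V/def2-TZVP//B3LYP-D3(BJ)/def2-SVP in the gas phase that comes to 35.2 kcal/mol. What about the treatment of the low modes? Handled after Grimme, they give a barrier in free energy (low modes after Grimme, 1 atm) above the reactant at its lowest located minimum at ωB97M-V/def2-TZVP//B3LYP-D3(BJ)/def2-SVP in the gas phase that comes to 35.6 kcal/mol. And the standard state? Here the calculation offers a barrier in free energy (harmonic, 1 M) above the reactant at its lowest located minimum at ωB97M-V/def2-TZVP//B3LYP-D3(BJ)/def2-SVP in the gas phase that comes to 35.2 kcal/mol, and beside it a barrier in free energy (low modes after Grimme, 1 M) above the reactant at its lowest located minimum at ωB97M-V/def2-TZVP//B3LYP-D3(BJ)/def2-SVP in the gas phase that comes to 35.6 kcal/mol.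

So much for the kinds of energy. Now keep the geometries as they are and exchange the level instead. What do you get on the very same structures? The barrier in electronic energy above the reactant at its lowest located minimum in the gas phase, always with the saddle point and the minima on both sides as optimised at B3LYP-D3(BJ)/def2-SVP, comes to 31.1 kcal/mol at B3LYP-D3(BJ)/def2-SVP, 38.4 kcal/mol at M06-2X/6-311+G(d,p), 36.8 kcal/mol at PBE0-D3(BJ)/def2-SVP and 38.3 kcal/mol at ωB97M-V/def2-TZVP.

Take the shifts one at a time, each counted from the level that made the geometries. Going from B3LYP-D3(BJ)/def2-SVP to M06-2X/6-311+G(d,p)//B3LYP-D3(BJ)/def2-SVP, in electronic energy in the gas phase, raises the barrier, counted from the reactant at its lowest located minimum, by 7.3 kcal/mol. Then the other one: going from B3LYP-D3(BJ)/def2-SVP to PBE0-D3(BJ)/def2-SVP//B3LYP-D3(BJ)/def2-SVP, in electronic energy in the gas phase, raises the barrier, counted from the reactant at its lowest located minimum, by 5.7 kcal/mol.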